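`C/[N:5]=[C:1](\C)[O:3][c:4]1cccc(C2CC2)c1>>C[N:5]([C:1](C)=[O:3])[c:4]1cccc(C2CC2)c1`

`COC(=O)c1ccc[c:4]([O:3]/[C:1](C)=[N:5]/C)c1>>COC(=O)c1ccc[c:4]([N:5](C)[C:1](C)=[O:3])c1`

One class holds both reactions shown: taken from left to right as drawn, either one is a Chapman rearrangement.

The cyclopropyl member and the methoxycarbonyl member share their reacting atoms: C1, which bears a methyl group; O3; C4, a carbon of the benzene ring; and N5, which bears a methyl group of its own. On the left-hand side of each reaction, a side chain stands on the ring: C4 is bonded to O3, O3 to C1, and C1 to N5 by a double bond. On the right-hand side stands an amide: N5 is bonded to its methyl group, to the ring through C4, and to C1, while O3 is bonded to C1 alone. The right-hand side has C4-N5, a new bond. C4-O3 breaks. O3-C1 rises to a double bond, and C1-N5 drops to a single bond. The one group that is changed is a ring substituent: a cyclopropyl group in the cyclopropyl member, a methoxycarbonyl group in the methoxycarbonyl member. On both sides of each reaction it stands further off from the reacting atoms, on a ring carbon separated from C4 by one ring carbon that bears hydrogen.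

The four reaction energies are electronic energies, computed for the gas phase; one definition serves both members: right-hand side less left-hand side, taken between the reactant and the product, each at its lowest located minimum; which member has the lower, that is the more negative, reaction energy is said only for differences above 1.0 kcal/mol; at neither level is a structure relaxed again: reactants and products stand as optimised at B3LYP-D3(BJ)/def2-SVP.

At B3LYP-D3(BJ)/def2-SVP, -21.3 kcal/mol is computed as the reaction energy of the cyclopropyl member, -20.6 kcal/mol as that of the methoxycarbonyl member, 0.7 kcal/mol from each other: no lower member is named.

The reaction energies at ωB97M-V/def2-TZVP are -21.2 kcal/mol (the cyclopropyl member) and -19.3 kcal/mol (the methoxycarbonyl member); the difference comes to 1.9 kcal/mol, and the lower value belongs to the cyclopropyl member.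

Subtracting the cyclopropyl member's reaction energy from the methoxycarbonyl member's gives the energy of a formal exchange: the methoxycarbonyl member's reaction forwards, the cyclopropyl member's backwards.

The shifts from B3LYP-D3(BJ)/def2-SVP to ωB97M-V/def2-TZVP are +0.1 kcal/mol (the cyclopropyl member) and +1.3 kcal/mol (the methoxycarbonyl member); that takes the difference from +0.7 kcal/mol to +1.9 kcal/mol: a change of 1.2 kcal/mol.

Within the class (178 counted pairs from 132 reactions), one reaction energy shifts by 1.3 kcal/mol and a pair's difference by 0.5 kcal/mol (median sizes); in eight pairs out of ten the difference changes by 0.9 kcal/mol at most; for the 67 pairs that can be ranked at B3LYP-D3(BJ)/def2-SVP, the ranking at ωB97M-V/def2-TZVP is the same in 48, reversed in none and too close to call in 19; this pair is one of the pairs counted for the class.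

Given a further pair from this class, the difference at B3LYP-D3(BJ)/def2-SVP is kept as the estimate at ωB97M-V/def2-TZVP, with 0.9 kcal/mol either way covering eight cases out of ten; in 48 of the 67 ranked pairs the lower member stays the same; one reaction energy alone shifts by 1.3 kcal/mol in the median, at least double the 0.5 kcal/mol of a difference; the accuracy of either level is not what these counts test.

Carried over unchanged, this pair's difference would be off by 1.2 kcal/mol, outside the 0.9 kcal/mol allowed; the call is too close at B3LYP-D3(BJ)/def2-SVP; at ωB97M-V/def2-TZVP the lower reaction energy belongs to the cyclopropyl member.

How often such an estimate holds was counted on some computed cases of the class; for further cases it may hold less often.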